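Let us start with what the two paths share. On the board we have two molecules, `C/[N+:5]([CH2-:3])=[CH:2]\C` and `COC(=O)C[C:9]#[CH:8]`. The molecule with the nitrogen has a chain of three atoms, C3, N5 and C2. N5 carries a formal plus charge and a methyl group, and it is doubly bonded to C2. C3 carries a formal minus charge and is a bare methylene end, while C2 bears one hydrogen and a methyl group. The other molecule holds a triple bond between C8 and C9. C8 bears a hydrogen, and C9 bears the methylene that leads on to the ester group.

Whichever way these two meet, C2 and C3 each take one carbon of the triple bond, and a five-membered ring closes around N5. In either drawn product, C8 and C9 are joined by a double bond, and N5 has single bonds to C2 and C3.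

The fork lies in which end meets which carbon. We write down the substituted carbon at substituted carbon path as `C/[N+:5]([CH2-:3])=[CH:2]\C.COC(=O)C[C:9]#[CH:8]>>COC(=O)C[C:9]1=[CH:8][CH2:3][N:5](C)[C@H:2]1C`. Here C2-C9 forms and C3-C8 forms, and we arrive at `COC(=O)CC1=CCN(C)[C@H]1C`, with the methyl-bearing ring carbon joined directly to the carbon that holds the ester side chain. Next to it we write the substituted carbon at unsubstituted carbon path, `C/[N+:5]([CH2-:3])=[CH:2]\C.COC(=O)C[C:9]#[CH:8]>>COC(=O)C[C:9]1=[CH:8][C@H:2](C)[N:5](C)[CH2:3]1`. Now C2-C8 forms and C3-C9 forms, and we arrive at `COC(=O)C[C:9]1=[CH:8][C@H:2](C)[N:5](C)[CH2:3]1`, where the methylene C3 lies between N5 and the carbon that holds the side chain.

That leaves us with three questions. How far has each new bond come at its transition state? What barrier does each path show? Can the two paths be told apart at all?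

We take the bonds to begin with. Bond orders are Wiberg bond orders in the IAO basis, at B3LYP-D3(BJ)/def2-SVP. On the path with both substituted carbons joined, C2-C9 stands at 15% of its change in bond order at the transition state of the substituted carbon at substituted carbon path, and C3-C8 stands at 17% of its change in bond order. Then we move across to the other path, where C2-C8 stands at 17% of its change in bond order at the transition state of the substituted carbon at unsubstituted carbon path, and C3-C9 stands at 17% of its change in bond order.

We turn to the energies. The level is ωB97M-V/def2-TZVP//B3LYP-D3(BJ)/def2-SVP in the gas phase, the energies are given in electronic energy and a barrier is counted from the separated molecules, unless something else is named. Each path has its barrier, and we write the two side by side: the barrier in electronic energy above the separated molecules at ωB97M-V/def2-TZVP//B3LYP-D3(BJ)/def2-SVP in the gas phase on the substituted carbon at substituted carbon path, -4.5 kcal/mol, and that on the substituted carbon at unsubstituted carbon path, -4.3 kcal/mol, are about the same. How wide is the gap between them? The barrier in electronic energy above the separated molecules at ωB97M-V/def2-TZVP//B3LYP-D3(BJ)/def2-SVP in the gas phase of the substituted carbon at unsubstituted carbon path and that of the substituted carbon at substituted carbon path lie 0.2 kcal/mol apart, which counts as about the same. Can we put a name on the board as the winner? The substituted carbon at substituted carbon path and the substituted carbon at unsubstituted carbon path lie too close to name a winner.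

Now we hold the two transition states against each other, one question at a time. Where do they sit along their paths? The transition state is early in both paths. What about the mean progress of the new bonds? The mean share of their change in bond order that the two forming bonds have made at the transition state of the substituted carbon at substituted carbon path, 16%, and that at the transition state of the substituted carbon at unsubstituted carbon path, 17%, are about the same. Within each path, are the two new bonds equally far on, or does one of them lead? C3-C8 and C2-C9 are about equally far along at the transition state of the substituted carbon at substituted carbon path, and at the transition state of the substituted carbon at unsubstituted carbon path, C2-C8 and C3-C9 are about equally far along. The synchronicity gives us one number for each transition state: the synchronicity at the transition state of the substituted carbon at unsubstituted carbon path, 0.99, is larger than that at the transition state of the substituted carbon at substituted carbon path, 0.93.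

What do the two ring products show in energy? The reaction energy in electronic energy between the separate, relaxed molecules of the two sides at ωB97M-V/def2-TZVP//B3LYP-D3(BJ)/def2-SVP in the gas phase on the substituted carbon at substituted carbon path, -94.0 kcal/mol, and that on the substituted carbon at unsubstituted carbon path, -93.7 kcal/mol, are about the same. A second pair of barriers joins the first on the board: the barrier in electronic energy above the separated molecules at B3LYP-D3(BJ)/def2-SVP in the gas phase on the substituted carbon at substituted carbon path, -7.5 kcal/mol, and that on the substituted carbon at unsubstituted carbon path, -7.0 kcal/mol, are about the same.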